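`CS[C:3]1=[CH:2][C@@H:8]2[O:11][C:4](=O)[C@@:1]1(F)[CH:9]=[CH:6]2`

C1 carries a fluorine atom and is bonded to the carbonyl carbon C4 of the bridge. C3, the neighbour of C1, carries the methylthio group and is double-bonded to C2. C8 carries the ring oxygen O11, and O11 closes the bridge back to C4.

The step as drawn is `CS[C:3]1=[CH:2][C@@H:8]2[O:11][C:4](=O)[C@@:1]1(F)[CH:9]=[CH:6]2>>O=[C:4]=[O:11].CS[c:3]1[c:1](F)[cH:9][cH:6][cH:8][cH:2]1`.

The step drawn here, read from left to right, is a retro-Diels-Alder loss of carbon dioxide from the bicyclic adduct of a 2-pyrone and an alkyne.

What leaves, and what stays? Two bonds break, C1-C4 and C8-O11. C4 and O11 depart as carbon dioxide, and the six carbons left behind make up the aromatic ring of the product. The methylthio group stays on C3 and the fluorine stays on C1, so the two groups are neighbours on that ring.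

What would one expect from these structures? The forecaster reasoned that the substituents should make the step easy. The fluorine on C1 should weaken the bond to the carbonyl carbon C4. The methylthio group on C3 should feed electron density toward C1 and C2 as the ring forms. The forecaster concluded that these two groups should take something off a generic barrier. For the reaction energy, the forecaster reasoned that the new aromatic ring and the two strong carbon-oxygen double bonds of carbon dioxide should more than repay the bonds lost. It expected a step that runs downhill.

How high does the saddle point stand? Unless something else is named, an energy here is an electronic energy at ωB97M-V/def2-TZVP on geometries from B3LYP-D3(BJ)/def2-SVP in the gas phase, and a barrier is counted from the reactant at its lowest located minimum. The calculation arrives at a barrier in electronic energy above the reactant at its lowest located minimum at ωB97M-V/def2-TZVP//B3LYP-D3(BJ)/def2-SVP in the gas phase that comes to 17.4 kcal/mol.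

The blind forecast of 27.0 kcal/mol for the barrier in electronic energy above the reactant at its lowest located minimum at ωB97M-V/def2-TZVP//B3LYP-D3(BJ)/def2-SVP in the gas phase lies 9.6 kcal/mol over the calculated value.

What happens to that figure in the other kinds of energy? Next comes a barrier in electronic energy with zero-point energy above the reactant at its lowest located minimum at ωB97M-V/def2-TZVP//B3LYP-D3(BJ)/def2-SVP in the gas phase that comes to 15.8 kcal/mol. Enthalpy gives a barrier in enthalpy above the reactant at its lowest located minimum at ωB97M-V/def2-TZVP//B3LYP-D3(BJ)/def2-SVP in the gas phase that comes to 15.9 kcal/mol. Turning to free energy, the calculation has a barrier in free energy (harmonic, 1 atm) above the reactant at its lowest located minimum at ωB97M-V/def2-TZVP//B3LYP-D3(BJ)/def2-SVP in the gas phase that comes to 15.7 kcal/mol. The treatment of the low modes then leaves a barrier in free energy (low modes after Grimme, 1 atm) above the reactant at its lowest located minimum at ωB97M-V/def2-TZVP//B3LYP-D3(BJ)/def2-SVP in the gas phase that comes to 15.7 kcal/mol.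

The standard state names the condition at which each species is taken when its free energy is counted: a fixed gas pressure for a gas, a fixed concentration for a dissolved species. On the concentration scale stands a barrier in free energy (low modes after Grimme, 1 M) above the reactant at its lowest located minimum at ωB97M-V/def2-TZVP//B3LYP-D3(BJ)/def2-SVP in the gas phase that comes to 15.7 kcal/mol.

Where does the step lead? The path ends at a reaction energy of -49.0 kcal/mol in electronic energy between the minima at the two ends of the path at ωB97M-V/def2-TZVP//B3LYP-D3(BJ)/def2-SVP in the gas phase. The same two minima show a reaction energy of -54.8 kcal/mol in electronic energy between the minima at the two ends of the path at B3LYP-D3(BJ)/def2-SVP in the gas phase. The two sides stand at a reaction energy of -44.9 kcal/mol in electronic energy between the separate, relaxed molecules of the two sides at ωB97M-V/def2-TZVP//B3LYP-D3(BJ)/def2-SVP in the gas phase.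

The blind forecast of -50.0 kcal/mol for the reaction energy in electronic energy between the separate, relaxed molecules of the two sides at ωB97M-V/def2-TZVP//B3LYP-D3(BJ)/def2-SVP in the gas phase lies 5.1 kcal/mol under the calculated value.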